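I start with the drawing: `FC(F)[CH2:6][OH:8].FC(F)(F)[C:4](c1ccc(Br)cc1)=[O:7]>>FC(F)[CH:6]=[O:8].FC(F)(F)[C@H:4](c1ccc(Br)cc1)[OH:7]`. C6 carries a difluoromethyl group, two hydrogens and the hydroxyl oxygen O8. C4 is a carbonyl carbon with a trifluoromethyl group and a para-bromophenyl ring on it, and O7 is its oxygen. H6 sits on C6. H8 sits on O8. Both must cross to the other molecule. H6 ends on C4 and H8 ends on O7. So H6-C4 forms and H8-O7 forms, while H6-C6 breaks and O8-H8 breaks. C6-O8 rises to a double bond. C4-O7 drops to a single bond.

The step drawn here, read from left to right, is an uncatalysed transfer of two hydrogens from an alcohol to a carbonyl group.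

Now I need energies, and I fix the geometry. The saddle point and the minima on both sides were optimised at B3LYP-D3(BJ)/def2-SVP. Every other level I use is a single point on those structures. Here the level is B3LYP-D3(BJ)/def2-SVP in the gas phase, energies are told in electronic energy and a barrier is measured from the separated molecules, save where something else is named.

I have three questions. What does each other level do to the barrier? How high is the barrier at each level? What is the reaction energy at each level?

I take the shifts one at a time, each counted from the geometry's own level. I begin by changing the basis set alone. Going from B3LYP-D3(BJ)/def2-SVP to B3LYP-D3(BJ)/6-31G(d)//B3LYP-D3(BJ)/def2-SVP, in electronic energy in the gas phase, raises the barrier, counted from the separated molecules, by 3.6 kcal/mol.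

Next, from the same starting level, I change the basis set and drop the dispersion term. Going from B3LYP-D3(BJ)/def2-SVP to B3LYP/6-31G(d)//B3LYP-D3(BJ)/def2-SVP, in electronic energy in the gas phase, raises the barrier, counted from the separated molecules, by 10.2 kcal/mol.

Then I change to another functional and another basis set. Going from B3LYP-D3(BJ)/def2-SVP to M06-2X/def2-TZVP//B3LYP-D3(BJ)/def2-SVP, in electronic energy in the gas phase, raises the barrier, counted from the separated molecules, by 10.0 kcal/mol.

Now the barriers themselves, in the same order. I start from a barrier of 22.4 kcal/mol above the separated molecules, in electronic energy at B3LYP-D3(BJ)/def2-SVP in the gas phase. The change of basis set brings a barrier of 26.0 kcal/mol above the separated molecules, in electronic energy at B3LYP-D3(BJ)/6-31G(d)//B3LYP-D3(BJ)/def2-SVP in the gas phase. The next single point carries a barrier of 32.6 kcal/mol above the separated molecules, in electronic energy at B3LYP/6-31G(d)//B3LYP-D3(BJ)/def2-SVP in the gas phase. The final single point yields a barrier of 32.4 kcal/mol above the separated molecules, in electronic energy at M06-2X/def2-TZVP//B3LYP-D3(BJ)/def2-SVP in the gas phase.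

Now the reaction energies, level by level, in that order again. I begin with a 6.8 kcal/mol reaction energy between the separate, relaxed molecules of the two sides, in electronic energy at B3LYP-D3(BJ)/def2-SVP in the gas phase. The second entry is a 7.9 kcal/mol reaction energy between the separate, relaxed molecules of the two sides, in electronic energy at B3LYP-D3(BJ)/6-31G(d)//B3LYP-D3(BJ)/def2-SVP in the gas phase. The third is an 8.3 kcal/mol reaction energy between the separate, relaxed molecules of the two sides, in electronic energy at B3LYP/6-31G(d)//B3LYP-D3(BJ)/def2-SVP in the gas phase. I close the list with a 5.4 kcal/mol reaction energy between the separate, relaxed molecules of the two sides, in electronic energy at M06-2X/def2-TZVP//B3LYP-D3(BJ)/def2-SVP in the gas phase.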